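Which bonds change in this step? Here it is: `CCc1cccc2c1[C:7](=[O:6])C[C@H](c1ccccc1)N2C.[FeH2:4]<-1<-2(<-[P:5](C(C)C)(CC[NH:1]1CC[P]2(C(C)C)C(C)C)C(C)C)<-[C-]#[O+]>>CCc1cccc2c1[C@H:7]([O-:6])C[C@H](c1ccccc1)N2C.[FeH+:4]<-1<-2(<-[NH:1](CC[P:5]2(C(C)C)C(C)C)CC[P]1(C(C)C)C(C)C)<-[C-]#[O+]`. As drawn, C7-H4a forms while Fe4-H4a breaks. The drawing shows a hydride transfer from iron to a carbonyl carbon, which gives an ion pair. In the starting complex Fe4 carries carbon monoxide and an amine pincer with two diisopropylphosphino arms. Fe4 also carries the hydrides H4a and H4b, and the pincer nitrogen N1 holds H1. In the ketone, C7 is bonded to O6 and to the arene, and an ethyl group sits on the neighbouring arene carbon. The ring nitrogen of the ketone carries a methyl group, and the ring carbon beside that nitrogen carries a phenyl group. Behind the energies and coordinates stands a neural network potential, OrbMol v2. At the start the two molecules make up a single complex. The complex was taken as a singlet throughout.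

The forecaster was given the structures, the type of step, the method and a remark on the start, but no number. The forecaster reasoned that the other hydride, H4b, weakened the Fe4-H4a bond and left H4a strongly hydridic, with the electron-rich phosphino arms adding to this and the lone carbon monoxide withdrawing only modestly. The forecaster judged the ketone a poor partner, though, as the ring nitrogen donated through the arene into the carbonyl and made C7 less electrophilic, while the ethyl group crowded the approach. N1-H1 was judged a help, holding O6 by a hydrogen bond that strengthened as charge built on oxygen. Separating charge in the gas phase had to cost energy, but the alkoxide was pictured as staying held to the cation through N1-H1, with H4b steadying the iron at its open site. The forecaster therefore placed the ion pair above the start, but only moderately, as electrostatic attraction offset much of the loss of the iron-hydride bond and the carbonyl conjugation. From that uphill step the forecaster inferred a modest barrier and a fairly late transfer, with a saddle point resembling the ion pair.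

What does the saddle point look like? C7-H4a is 1.58 Å at the saddle. For C7-H4a at the saddle point the guess was 1.55 Å, 0.03 Å too short. At the saddle point Fe4-H4a reads 1.67 Å. For Fe4-H4a at the transition state the forecast stood at 1.71 Å, 0.04 Å too long. O6···H1 comes to 1.82 Å in the transition state, and at the saddle point N1-H1 reads 1.03 Å. At the transition state O6-C7 reads 1.26 Å. Fe4-H4b stands at 1.53 Å at the saddle point, and at the transition state Fe4-N1 stands at 2.04 Å. No bond lengths are given for the start and the end, as too few were checked.

Now for the energies. OrbMol v2 aims to copy ωB97M-V/def2-TZVPD; a small network trained at that level on like steps corrected its electronic energies. Electronic energies include no zero-point energy, and a hydrogen moves in this step. Energies are gas-phase electronic energy, measured from the starting minimum. The step takes a climb of 13.6 kcal/mol to the saddle point. The barrier is counted from one arrangement and conformer of the partners, and a lower one may exist. On the barrier the forecaster gave 11.0 kcal/mol, which is 2.6 kcal/mol too low. The step ends 11.0 kcal/mol above its start. The forecast of 7.0 kcal/mol for end minus start lay 4.0 kcal/mol too low.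

What sits where once the transfer is over? At the end H1 is still on N1 and holds O6, and the two ions lie together as a pair. At the end H4a still bridges to Fe4, though the drawing shows no bond. This pair then faces a barrier that comes to 2.6 kcal/mol for the way back. In one direction, forward or back, the barrier lies near the error of the method. The remaining steps of the cycle were left out.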